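In the carbodiimide `C[N:4]=[C:9]=Nc1cc(F)cc(F)c1`, a methyl group sits on N4, and the nitrogen on the other side of C9 bears a phenyl ring with fluorine at both meta positions; C9 itself carries only these two nitrogens, each joined to it by a double bond. In acetic acid `C[C:2](=[O:8])[OH:3]`, C2 bears a methyl group, the carbonyl oxygen O8 and the hydroxyl oxygen O3, and O3 carries H3. The product is `C[NH:4]/[C:9](=N/c1cc(F)cc(F)c1)[O:8][C:2](C)=[O:3]`, one molecule that holds every atom of the two reactants. The step drawn here, read from left to right, is an addition of a carboxylic acid to a carbodiimide over a ring of six, giving the O-acylisourea. On the product side, N4-H3 and C9-O8 are new bonds, and O3-H3 is gone. H3 passes from O3 of the acid to N4 of the carbodiimide, and O8, the carbonyl oxygen of the acid, attaches to C9. N4-C9 drops to a single bond. At C2, O8-C2 drops to a single bond and C2-O3 rises to a double bond. In the product, N4 carries the methyl group, the former H3 and C9. C9 carries N4, O8 and the doubly bonded nitrogen that bears the fluorinated ring. O8 bridges C9 and C2, and C2 carries the methyl group and O3 as its carbonyl oxygen. All energies are electronic energies in the gas phase; by reaction energy is meant the difference between the separate, relaxed molecules of the two sides; both levels are run on one set of geometries, from B3LYP-D3(BJ)/def2-SVP. This step's reaction energy reads -18.7 kcal/mol at M06-2X/def2-TZVP and -20.0 kcal/mol at ωB97M-V/def2-TZVP; that is a shift of -1.3 kcal/mol. For this class (49 counted steps), shifts run from -1.3 kcal/mol to -0.8 kcal/mol in eight cases of ten, with a median of -1.0 kcal/mol; among those counted, this step lies at the lower end of that span. For a further step of this class, the reaction energy at ωB97M-V/def2-TZVP is estimated as the one at M06-2X/def2-TZVP less 1.0 kcal/mol, with a margin of 0.3 kcal/mol, that span's farthest reach from its median; the margin is on the shift between the two levels alone, not on how accurate either level is. For this step the rule yields -18.7 kcal/mol less 1.0 kcal/mol, that is -19.7 kcal/mol, where ωB97M-V/def2-TZVP gives -20.0 kcal/mol, 0.3 kcal/mol away, inside the margin.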